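`CO[B:4](OC)[CH2:5][C:8]#[CH:9].COC[CH:6]=[O:3]`

The ring to keep in view runs B4, C5, C8, C9, C6, O3 and back to B4. The step as drawn: `CO[B:4](OC)[CH2:5][C:8]#[CH:9].COC[CH:6]=[O:3]>>COC[C@@H:6]([CH:9]=[C:8]=[CH2:5])[O:3][B:4](OC)OC`. As drawn, from left to right, this step is a propargylboration of an aldehyde, in which the far end of the triple bond takes the carbonyl carbon over a ring of six.

Left side, two molecules. The boronic ester `[CH:9]#[C:8][CH2:5][B:4](OC)OC` has B4 bound to two methoxy groups and to the methylene carbon C5 of a propargyl chain; C8 is the inner alkyne carbon and C9 the terminal one, with its hydrogen. The aldehyde `COC[CH:6]=[O:3]` is methoxyacetaldehyde: C6 is its carbonyl carbon, O3 its carbonyl oxygen, and a methoxymethyl group sits on C6.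

Right side, one molecule, `[CH2:5]=[C:8]=[CH:9][C@H:6](COC)[O:3][B:4](OC)OC`. It is a borate ester: B4 now has three oxygens around it, O3 being the one that links it to the organic part. C6 is a stereocentre in this structure, drawn as a single configuration, and the allene chain hangs from it through C9, with C5 as the methylene end.

New on the product side: C9-C6 and B4-O3. Gone: C5-B4. C8-C5 rises to a double bond. C9-C8 is triple on the left and double on the right. O3-C6 drops to a single bond.

Throughout this class two molecules become one; energies, geometries and harmonic frequencies alike come from B3LYP-D3(BJ)/def2-SVP, gas phase; both reaction energies are taken between the separate, relaxed molecules of the two sides, the reactant side's energy being taken off the product side's; 298.15 K, every species an ideal gas at 1 atm. This step's reaction energy: -51.0 kcal/mol in electronic energy, -35.1 kcal/mol in free energy; the correction is +15.9 kcal/mol. +12.9 kcal/mol is the entropy term by itself: two freely moving molecules have become one, which trades translation and rotation for vibration; the rest of the correction, +3.0 kcal/mol, is zero-point energy and thermal enthalpy. Class aside, over 22,021 computed steps in which two molecules become one, none larger than 28 non-hydrogen atoms, the correction has a median of +18.1 kcal/mol, and four in five lie between +16.1 kcal/mol and +19.7 kcal/mol; so a step of no known class is estimated by its electronic reaction energy plus 18.1 kcal/mol, with 2.0 kcal/mol as the margin. That count is mostly of cycloadditions, though, and a whole class of any kind can lie outside its margin, often at about 15 kcal/mol. For the 34 steps counted in this class alone the correction has a median of +15.9 kcal/mol and spans +14.8 kcal/mol to +16.7 kcal/mol in four cases of five; this step lies inside that range. The class's rule gives a further step's reaction energy in free energy as its electronic reaction energy plus 15.9 kcal/mol, give or take 1.1 kcal/mol, that range's farthest reach from its median; it is the correction's spread that the margin measures: how accurate the reaction energy is at this level is another matter. Worked on this step, the rule by the count of molecules gives -32.9 kcal/mol; computed: -35.1 kcal/mol; 2.2 kcal/mol apart, outside the count's margin of 2.0 kcal/mol. With the class's median, -51.0 kcal/mol plus 15.9 kcal/mol, the estimate for this step, -35.1 kcal/mol, meets the computed value to the tenth; here the class's rule comes nearer.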